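`C/[CH:1]=[N+:8](/C)[O-:5].C1CC[C:9](=[S:3])C1`

Student: What happens, bond by bond, when these two molecules join into one ring?

Tutor: Two bonds have to be made, C1-S3 and O5-C9, in the reaction `C/[CH:1]=[N+:8](/C)[O-:5].C1CC[C:9](=[S:3])C1>>C[C@@H:1]1[N:8](C)[O:5][C:9]2(CCCC2)[S:3]1`. As for the double bonds in the drawing, C1-N8 drops to a single bond and S3-C9 drops to a single bond.

Let us read the left side slowly. C1 carries a methyl group and one hydrogen, and a double bond joins it to N8. N8 bears the formal positive charge, a methyl group of its own and O5, and O5 bears the formal negative charge. In the other molecule, S3 is doubly bonded to C9, and C9 has two ring carbons as its other neighbours. That molecule holds a ring of five carbon atoms.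

Now the right side. Its new ring has five atoms and shares one carbon with the old ring. Walk round the new ring: C1 is bonded to N8, N8 to O5, O5 to C9, C9 to S3, and S3 back to C1. The formal charges on N8 and O5 are gone on that side. C9 now carries O5 and S3 and stays in the old ring.

The step drawn here, read from left to right, is a 1,3-dipolar cycloaddition of a nitrone to a thiocarbonyl group.

To follow this step we need two conventions. For the energies, the level is B3LYP-D3(BJ)/def2-SVP in the gas phase and the energies are given in electronic energy, unless something else is named; a barrier is counted from the complex of the two partners. By bond order is meant the Wiberg bond order in the IAO basis.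

Along the path, watch the pair C1 and S3 and the pair O5 and C9. At 2% of the stretch of the path in which the bonds change the electronic energy at B3LYP-D3(BJ)/def2-SVP in the gas phase is 2.3 kcal/mol above the complex of the two partners, with C1-S3 at 2.97 Å (bond order 0.05), O5-C9 at 2.55 Å (0.09).

Where on the stretch in which C1-S3 and O5-C9 change does the transition state lie? The transition state comes at 50% of the stretch of the path in which the bonds change.

How high is the barrier on the way to the new bonds C1-S3 and O5-C9? The calculation puts the climb at a barrier of 7.6 kcal/mol in electronic energy above the complex of the two partners at B3LYP-D3(BJ)/def2-SVP in the gas phase, and right beside it stands a barrier of 9.3 kcal/mol in electronic energy above the complex of the two partners at ωB97M-V/def2-TZVP//B3LYP-D3(BJ)/def2-SVP in the gas phase.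

How far have C1-S3 and O5-C9 come at the transition state? The two forming bonds have made 39% of their change in bond order at the transition state, on average: by that measure (under 40% early, over 60% late) it is early; where it lies on the way, in per cent of the stretch, is another measure.

Look once more at the atoms C1 and S3, and at O5 and C9. At 50% of the stretch of the path in which the bonds change the electronic energy at B3LYP-D3(BJ)/def2-SVP in the gas phase is 7.6 kcal/mol above the complex of the two partners, with C1-S3 at 2.51 Å (bond order 0.33), O5-C9 at 2.01 Å (0.40).

The point at 50% of that stretch is not the path's end: its energy stands 19.7 kcal/mol above the minimum at the product end of the path. The whole step comes with a -12.1 kcal/mol reaction energy in electronic energy between the minima at the two ends of the path at B3LYP-D3(BJ)/def2-SVP in the gas phase.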